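`CC[C@H:4]([CH:9]=[CH2:6])[O:1][C:5](N(C)C)=[CH2:7]>>CC/[CH:4]=[CH:9]\[CH2:6][CH2:7][C:5](N(C)C)=[O:1]`

Drawn out, this is an allyl vinyl ether: an ether oxygen joins a secondary allylic carbon, which bears an ethyl group and a vinyl group, to an alkene carbon that bears a dimethylamino group and a terminal methylene. The product is an open-chain dimethylamide with an internal alkene. C7-C6 forms and O1-C4 breaks. Is it the ether oxygen whose charge changes most on the way to the transition state?

In e, and in the order reactant end of the path, transition state, product end, the labelled atoms bear these IAO charges, at B3LYP-D3(BJ)/def2-SVP: C7 -0.42, -0.40, -0.28; C5 0.29, 0.34, 0.41; O1 -0.37, -0.47, -0.50; C4 0.10, 0.04, -0.12; C9 -0.14, -0.20, -0.16; C6 -0.28, -0.22, -0.24.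

O1 is the ether oxygen of the reactant and the carbonyl oxygen of the amide in the product, and the largest shift toward negative charge among the labelled atoms on the way to the transition state is O1's: 0.10 e.

The Wiberg bond orders (IAO basis, at B3LYP-D3(BJ)/def2-SVP) of the bonds that change, again at the reactant end of the path, the transition state and the product end: C7-C6 0.00, 0.27, 0.99; O1-C4 0.92, 0.43, 0.00; C5-O1 1.01, 1.28, 1.68; C4-C9 1.00, 1.31, 1.92; C7-C5 1.77, 1.43, 0.97; C9-C6 1.97, 1.59, 1.02.

O1-C4 is the link from the ether oxygen to the allylic carbon that holds the ethyl group, and C7-C6 joins the two terminal methylene carbons of the drawing. In the calculation, at the transition state O1-C4, which breaks, has gone through 53% of its change in bond order, the most among the bonds that form or break, and C7-C6, which forms, through 28%, the least.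

A synchronicity of 1 would mean that the bonds that form or break (C7-C6 and O1-C4) have all gone through the same share of their change in bond order at the transition state; it is 0.69, and the bonds that only change their order are not counted in it.

O1-C4 and C7-C6 make up 51% and 49% of the stretching of the two forming and breaking bonds in the transition state's imaginary mode (396i cm-1): about even shares.

O1 has two of the changing bonds ending at it, one to the allylic carbon C4 and one to C5, the carbon that bears the dimethylamino group. The Wiberg orders of an atom's own changing bonds, summed at the reactant end of the path, then at the transition state, then at the product end: O1 (O1-C4 and C5-O1): 1.93, 1.71, 1.68, with a value at the transition state that is neither its lowest nor its highest by as much as 0.10.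

The reacting atoms from O1 round to C5 form a ring of six atoms at the transition state, in a boat shape, and for the climb to it the computed result is a barrier in electronic energy above the reactant at its lowest located minimum at ωB97M-V/def2-TZVP//B3LYP-D3(BJ)/def2-SVP in the gas phase that comes to 28.6 kcal/mol.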